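The question is what barrier the step `C[C:10]#[N+:8][CH-:4]/[CH:6]=[C:9](/c1cccc(F)c1)[CH3:1]>>C/[CH:10]=[N:8]/[CH:4]=[CH:6]\[C:9](c1cccc(F)c1)=[CH2:1]` has, and what that step says for the barrier of a next step of its class. In the reactant, H1 is bonded to C1, the carbon of a methyl group, and C1 is bonded to C9, which also carries a meta-fluorophenyl group and a double bond to C6. C6 is bonded to C4, a carbon with one hydrogen and a formal negative charge, and C4 is bonded to N8, which has a formal positive charge and a triple bond to C10. C10 carries the other methyl group. As drawn, from left to right, this step is a [1,6] shift of hydrogen from a methyl group, cis to the dipole on the far carbon of the vinyl group, to the nitrile carbon of a C-vinyl nitrile ylide, giving a 2-azatriene. One bond forms and one breaks: H1-C10 forms and H1-C1 breaks. C1-C9 rises to a double bond, C9-C6 drops to a single bond, and C6-C4 rises to a double bond. In the product the formal charges are gone, C1 is a methylene end, and C10 bears the former H1, its methyl group and a double bond to the nitrogen. Geometries from B3LYP-D3(BJ)/def2-SVP; on them electronic energies in the gas phase, barriers from the reactant at its lowest located minimum. The barrier of this step: 12.6 kcal/mol at B3LYP-D3(BJ)/def2-SVP; 13.9 kcal/mol at ωB97M-V/def2-TZVP; the move, +1.3 kcal/mol. The moves of 166 steps computed alike in its class have the median +2.8 kcal/mol; the middle eight tenths reach from +2.0 kcal/mol to +3.6 kcal/mol: this step lies under the lower end of that span. Take what B3LYP-D3(BJ)/def2-SVP gives for the barrier of a next step computed alike, add the class's median, and the result estimates the ωB97M-V/def2-TZVP barrier within an allowance of 0.8 kcal/mol: among the steps counted the allowance covered eight of ten or more. Before anything is added, this step's two barriers stand 1.3 kcal/mol apart; counting the median in, the sum is 15.4 kcal/mol, the distance 1.5 kcal/mol: outside the allowance; on this step the median added makes the miss larger, not smaller. This step is one of the 166 steps counted.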